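The ring drawn in `CC(C)(C)[C:7]1=[CH:4][CH2:8][S:6](=O)(=O)[CH2:5]1` has five members: S6, which carries two oxygens, C5 and C8 on either side of it, and C4 and C7 joined by the ring's double bond. A tert-butyl group stands on C7, the carbon bonded to C5, while C4, C5 and C8 carry only hydrogen. The products are the diene `[CH2:8]=[CH:4][C:7](=[CH2:5])C(C)(C)C` and sulfur dioxide, `O=[S:6]=O`. Reading the two sides against each other, C8-S6 and C5-S6 break. C8-C4 and C7-C5 each rise to a double bond, and C4-C7 drops to a single bond.

The saddle point of this step and the minima on both sides were optimised at B3LYP-D3(BJ)/def2-SVP in the gas phase. How high does that saddle point stand above the reactant, what energy separates the two sides of the reaction, and how far do those two numbers differ from level to level? Unless something else is named, an energy here is an electronic energy at B3LYP-D3(BJ)/def2-SVP in the gas phase, and a barrier is counted from the reactant at its lowest located minimum. The calculation finds a barrier of 20.9 kcal/mol in electronic energy above the reactant at its lowest located minimum at B3LYP-D3(BJ)/def2-SVP in the gas phase. For the step as a whole there is a reaction energy in electronic energy between the separate, relaxed molecules of the two sides at B3LYP-D3(BJ)/def2-SVP in the gas phase that comes to 12.7 kcal/mol.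

Every other level discussed here is a single point on those optimised structures. One functional on two basis sets comes next. The first of these two levels yields a barrier of 30.1 kcal/mol in electronic energy above the reactant at its lowest located minimum at ωB97X-D/def2-SVP//B3LYP-D3(BJ)/def2-SVP in the gas phase. Its value for the whole step is a reaction energy in electronic energy between the separate, relaxed molecules of the two sides at ωB97X-D/def2-SVP//B3LYP-D3(BJ)/def2-SVP in the gas phase that comes to 16.8 kcal/mol. Going from B3LYP-D3(BJ)/def2-SVP to ωB97X-D/def2-SVP//B3LYP-D3(BJ)/def2-SVP, in electronic energy in the gas phase, raises the barrier, counted from the reactant at its lowest located minimum, by 9.1 kcal/mol. The second yields a barrier of 31.3 kcal/mol in electronic energy above the reactant at its lowest located minimum at ωB97X-D/6-311+G(d,p)//B3LYP-D3(BJ)/def2-SVP in the gas phase. For the whole step it has a reaction energy in electronic energy between the separate, relaxed molecules of the two sides at ωB97X-D/6-311+G(d,p)//B3LYP-D3(BJ)/def2-SVP in the gas phase that comes to 17.1 kcal/mol. Going from B3LYP-D3(BJ)/def2-SVP to ωB97X-D/6-311+G(d,p)//B3LYP-D3(BJ)/def2-SVP, in electronic energy in the gas phase, raises the barrier, counted from the reactant at its lowest located minimum, by 10.4 kcal/mol.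

The remaining two levels share a basis set and differ in functional. The first of them gives a barrier of 35.8 kcal/mol in electronic energy above the reactant at its lowest located minimum at ωB97M-V/def2-TZVP//B3LYP-D3(BJ)/def2-SVP in the gas phase. Beside it stands a reaction energy in electronic energy between the separate, relaxed molecules of the two sides at ωB97M-V/def2-TZVP//B3LYP-D3(BJ)/def2-SVP in the gas phase that comes to 21.8 kcal/mol. Going from B3LYP-D3(BJ)/def2-SVP to ωB97M-V/def2-TZVP//B3LYP-D3(BJ)/def2-SVP, in electronic energy in the gas phase, raises the barrier, counted from the reactant at its lowest located minimum, by 14.8 kcal/mol. The second gives a barrier of 33.8 kcal/mol in electronic energy above the reactant at its lowest located minimum at M06-2X/def2-TZVP//B3LYP-D3(BJ)/def2-SVP in the gas phase. Beside it stands a reaction energy in electronic energy between the separate, relaxed molecules of the two sides at M06-2X/def2-TZVP//B3LYP-D3(BJ)/def2-SVP in the gas phase that comes to 21.5 kcal/mol. Going from B3LYP-D3(BJ)/def2-SVP to M06-2X/def2-TZVP//B3LYP-D3(BJ)/def2-SVP, in electronic energy in the gas phase, raises the barrier, counted from the reactant at its lowest located minimum, by 12.9 kcal/mol.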